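`COCc1ccc[c:4]([C:7](=O)[N:9]=[N+:8]=[N-:1])c1`

Look at what is on the ring, everyone. You have a benzene ring of six carbons with two groups on it. One is a methoxymethyl group. The other, on C4, is a carbonyl azide: C4 carries the carbonyl carbon C7, C7 carries its oxygen and N9, and N9 opens a chain of three nitrogens, N9, N8 and N1. Here is the step as drawn: `COCc1ccc[c:4]([C:7](=O)[N:9]=[N+:8]=[N-:1])c1>>COCc1ccc[c:4]([N:9]=[C:7]=O)c1.[N:8]#[N:1]`. As drawn, from left to right, this step is a Curtius rearrangement.

What stands beside C4? Two ring carbons, each with a hydrogen, and the methoxymethyl group stands on the ring carbon beyond one of them. That group appears nowhere among the bonds that change. Now the azide chain: what do the formal charges say? N8 carries a formal plus and N1 a formal minus, while C7 is drawn with a single bond to N9.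

Which bonds change, then? Two bonds break and one forms. C4-C7 breaks, and the ring carbon parts from the carbonyl carbon. N9-N8 breaks, and N8 and N1 leave as a separate molecule, dinitrogen. C4-N9 is the new bond, and it puts nitrogen on the ring where carbon stood. What is new in the organic product? C7-N9 rises to a double bond, and C7 still bears its oxygen, which gives an isocyanate group on C4. In the other product, N8-N1, drawn double in the azide, is a triple bond.

Gas phase, electronic energies, barriers from the reactant at its lowest located minimum; the geometries come from B3LYP-D3(BJ)/def2-SVP. At B3LYP/def2-SVP this step's barrier is 40.5 kcal/mol, at B3LYP-D3(BJ)/def2-SVP 40.9 kcal/mol: a move by +0.4 kcal/mol. Of its class 203 steps are computed alike: for them that move has a median of +0.3 kcal/mol, and eight of ten lie between -0.2 kcal/mol and +0.6 kcal/mol: this step lies inside that span. The class's median move, +0.3 kcal/mol, is small: what counts on a next step of this class computed alike is the allowance: the barrier at B3LYP/def2-SVP with the median added came within 0.5 kcal/mol of the barrier at B3LYP-D3(BJ)/def2-SVP in eight of ten or more of these steps. For this step too the sum came within the allowance: 40.8 kcal/mol, 0.1 kcal/mol from its barrier at B3LYP-D3(BJ)/def2-SVP. This step's barrier is better taken from ωB97M-V/def2-TZVP, which on the same geometries gives 31.8 kcal/mol.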